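`c1csc([C:1]#[N+:8][O-:6])c1.C[C:7]#[C:3]C`

Two new bonds have to be made, C1-C7 and O6-C3, in `c1csc([C:1]#[N+:8][O-:6])c1.C[C:7]#[C:3]C>>C[c:7]1[c:1](-c2cccs2)[n:8][o:6][c:3]1C`. No bond has to be broken outright, though the triple bonds C1-N8 and C7-C3 each end up as bonds in a ring.

The step drawn here, read from left to right, is a 1,3-dipolar cycloaddition of a nitrile oxide to an alkyne.

In the nitrile oxide, C1 carries the thiophene ring and is triply bonded to N8, which holds O6. In the alkyne, C7 and C3 each carry a methyl group. Closing both new bonds gives a five-membered ring of C1, N8, O6, C3 and C7, with the thiophene ring on C1 and the two methyl groups on C7 and C3.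

At the saddle point the reacting atoms form a ring of five atoms. That saddle point and the minima on both sides were optimised at B3LYP-D3(BJ)/def2-SVP, and every other level here is a single point on those structures.

As someone who has to plan a reaction from such figures, I want to know two things. How high is the barrier on the way to that ring, and how much energy comes out over the step? And how far does each figure differ from one level to another?

For the figures that come next, here the level is B3LYP-D3(BJ)/def2-SVP in the gas phase, energies are told in electronic energy and a barrier is measured from the complex of the two partners, save where something else is named. The calculation gives a 19.0 kcal/mol barrier above the complex of the two partners, in electronic energy at B3LYP-D3(BJ)/def2-SVP in the gas phase. Over the whole step there is a reaction energy of -71.7 kcal/mol between the minima at the two ends of the path, in electronic energy at B3LYP-D3(BJ)/def2-SVP in the gas phase.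

Does a change of basis set alone move the barrier? The next level to try is B3LYP-D3(BJ)/def2-TZVP. On the same structures it has a 19.7 kcal/mol barrier above the complex of the two partners, in electronic energy at B3LYP-D3(BJ)/def2-TZVP//B3LYP-D3(BJ)/def2-SVP in the gas phase. The whole step comes to a reaction energy of -67.7 kcal/mol between the minima at the two ends of the path, in electronic energy at B3LYP-D3(BJ)/def2-TZVP//B3LYP-D3(BJ)/def2-SVP in the gas phase. Set against the starting level, in electronic energy in the gas phase, the change from B3LYP-D3(BJ)/def2-SVP to B3LYP-D3(BJ)/def2-TZVP//B3LYP-D3(BJ)/def2-SVP moves the barrier, counted from the complex of the two partners, by 0.7 kcal/mol: the two values count as about the same.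

Now the basis set stays as it was at the start and the functional changes. This calculation returns a 19.1 kcal/mol barrier above the complex of the two partners, in electronic energy at PBE0-D3(BJ)/def2-SVP//B3LYP-D3(BJ)/def2-SVP in the gas phase. For the whole step it has a reaction energy of -79.9 kcal/mol between the minima at the two ends of the path, in electronic energy at PBE0-D3(BJ)/def2-SVP//B3LYP-D3(BJ)/def2-SVP in the gas phase. Again against the starting level, in electronic energy in the gas phase, the change from B3LYP-D3(BJ)/def2-SVP to PBE0-D3(BJ)/def2-SVP//B3LYP-D3(BJ)/def2-SVP moves the barrier, counted from the complex of the two partners, by 0.1 kcal/mol: the two values count as about the same.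

What of levels that differ in functional and basis set at once? Take M06-2X/6-311+G(d,p) next. Here the step has a 22.8 kcal/mol barrier above the complex of the two partners, in electronic energy at M06-2X/6-311+G(d,p)//B3LYP-D3(BJ)/def2-SVP in the gas phase. Its other figure is a reaction energy of -73.9 kcal/mol between the minima at the two ends of the path, in electronic energy at M06-2X/6-311+G(d,p)//B3LYP-D3(BJ)/def2-SVP in the gas phase. As a shift, in electronic energy in the gas phase, the change from B3LYP-D3(BJ)/def2-SVP to M06-2X/6-311+G(d,p)//B3LYP-D3(BJ)/def2-SVP raises the barrier, counted from the complex of the two partners, by 3.8 kcal/mol.

One level remains. On the same structures the step shows a 23.2 kcal/mol barrier above the complex of the two partners, in electronic energy at ωB97X-D/def2-TZVP//B3LYP-D3(BJ)/def2-SVP in the gas phase. Its other figure is a reaction energy of -74.9 kcal/mol between the minima at the two ends of the path, in electronic energy at ωB97X-D/def2-TZVP//B3LYP-D3(BJ)/def2-SVP in the gas phase. As a shift, in electronic energy in the gas phase, the change from B3LYP-D3(BJ)/def2-SVP to ωB97X-D/def2-TZVP//B3LYP-D3(BJ)/def2-SVP raises the barrier, counted from the complex of the two partners, by 4.2 kcal/mol.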